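In `CS/[CH:2]=[CH:9]/[CH:7]=[CH2:5].CCOC[CH:3]=[O:6]>>CCOC[C@H:3]1[CH2:5][CH:7]=[CH:9][C@H:2](SC)[O:6]1`, a methylthio group sits on C2, at one end of the carbon chain C2, C9, C7, C5, which carries double bonds at C2-C9 and C7-C5. The other end of that chain, C5, is a bare methylene. In the second molecule an ethoxymethyl group sits on C3, and C3 is double-bonded to O6 as an aldehyde.

The step drawn here, read from left to right, is a hetero-Diels-Alder reaction of a diene with a heterodienophile.

Two bonds form, C5-C3 and C2-O6. C3-O6, C5-C7 and C9-C2 each drop to a single bond, and C7-C9 rises to a double bond.

The forecaster reasoned that a carbonyl group would be a poorer partner than an activated alkene. It judged that the barrier would suffer from the absence of a Lewis acid. On the energy of the whole step, the forecaster reasoned that two pi bonds would be traded for two new single bonds, one of them a strong carbon-oxygen bond. It thought that the strong carbonyl pi bond would make the step less exothermic than an all-carbon one, and it expected the lost conjugation between sulfur and the diene to temper the gain.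

Quoting any barrier calls for a convention: unless something else is named, an energy here is an electronic energy at ωB97M-V/def2-TZVP on geometries from B3LYP-D3(BJ)/def2-SVP in the gas phase and a barrier is counted from the separated molecules. For the step itself, the calculation arrives at a barrier of 18.7 kcal/mol at ωB97M-V/def2-TZVP//B3LYP-D3(BJ)/def2-SVP in the gas phase, in electronic energy, above the separated molecules. The blind forecast of 22.0 kcal/mol for the barrier in electronic energy above the separated molecules at ωB97M-V/def2-TZVP//B3LYP-D3(BJ)/def2-SVP in the gas phase came out 3.3 kcal/mol too high.

Other numbers belong to the same saddle point, and each kind of energy can be taken in turn. Counting zero-point energy brings a barrier of 21.4 kcal/mol at ωB97M-V/def2-TZVP//B3LYP-D3(BJ)/def2-SVP in the gas phase, in electronic energy with zero-point energy, above the separated molecules. Enthalpy comes next, with a barrier of 20.2 kcal/mol at ωB97M-V/def2-TZVP//B3LYP-D3(BJ)/def2-SVP in the gas phase, in enthalpy, above the separated molecules. Free energy then appears with a barrier of 33.7 kcal/mol at ωB97M-V/def2-TZVP//B3LYP-D3(BJ)/def2-SVP in the gas phase, in free energy (harmonic, 1 M), above the separated molecules.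

The treatment of low modes after Grimme gives each vibration an entropy between that of a harmonic oscillator and that of a free rotor, the closer to the rotor the softer the vibration, while zero-point energy and enthalpy stay harmonic. With that treatment in place the calculation reports a barrier of 34.3 kcal/mol at ωB97M-V/def2-TZVP//B3LYP-D3(BJ)/def2-SVP in the gas phase, in free energy (low modes after Grimme, 1 M), above the separated molecules.

The geometries can stay fixed while the level changes: the barrier in electronic energy above the separated molecules in the gas phase, always with the saddle point and the minima on both sides as optimised at B3LYP-D3(BJ)/def2-SVP, comes to 12.7 kcal/mol at B3LYP-D3(BJ)/def2-SVP, 17.4 kcal/mol at B3LYP-D3(BJ)/def2-TZVP, 18.1 kcal/mol at ωB97X-D/6-311+G(d,p), 20.2 kcal/mol at ωB97X-D/def2-TZVP and 18.7 kcal/mol at ωB97M-V/def2-TZVP.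

Continuum media come last. For one solvent, the barrier, counted from the separated molecules, rises by 1.4 kcal/mol on the way from the gas phase into the SMD (solvation model based on density) continuum model of toluene, at B3LYP-D3(BJ)/def2-SVP, in electronic energy. Turning to the other solvent, the barrier, counted from the separated molecules, rises by 2.5 kcal/mol on the way from the gas phase into the SMD (solvation model based on density) continuum model of acetonitrile, at B3LYP-D3(BJ)/def2-SVP, in electronic energy.

The step leads to the product, `CCOC[C@H]1CC=C[C@H](SC)O1`, a six-membered ring containing one oxygen atom. The path ends with a -23.4 kcal/mol reaction energy at ωB97M-V/def2-TZVP//B3LYP-D3(BJ)/def2-SVP in the gas phase, in electronic energy, between the minima at the two ends of the path. The step has a -31.9 kcal/mol reaction energy at ωB97M-V/def2-TZVP//B3LYP-D3(BJ)/def2-SVP in the gas phase, in electronic energy, between the separate, relaxed molecules of the two sides. The blind forecast of -20.0 kcal/mol for the reaction energy in electronic energy between the separate, relaxed molecules of the two sides at ωB97M-V/def2-TZVP//B3LYP-D3(BJ)/def2-SVP in the gas phase came out 11.9 kcal/mol too high.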